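`Cl[C:11]1=[CH:10][CH2:4][CH2:13][CH:6]=[CH:9]1.N#C/[CH:5]=[CH:2]\C#N`

H4-C5 and H13-C2 have to be made, and H4-C4 and C13-H13 have to be broken, in `Cl[C:11]1=[CH:10][CH2:4][CH2:13][CH:6]=[CH:9]1.N#C/[CH:5]=[CH:2]\C#N>>Cl[c:11]1[cH:10][cH:4][cH:13][cH:6][cH:9]1.N#C[CH2:5][CH2:2]C#N`. The step drawn here, read from left to right, is a transfer of two hydrogens from a dihydroarene to an alkene, drawn as one step.

Which molecule gives up the hydrogens? The dihydroarene is `Cl[C:11]1=[CH:10][CH2:4][CH2:13][CH:6]=[CH:9]1`, a six-membered carbon ring. C11 bears the chlorine and is double-bonded to C10. C9 is double-bonded to C6, and the single bond C9-C11 joins the two double bonds. C4 and C13 are the two saturated ring atoms; they are bonded to each other, and each bears two hydrogens. H4 is one of the pair on C4, and H13 is one of the pair on C13. C10, C6 and C9 bear one hydrogen each.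

Which molecule takes them up? The alkene is `N#C/[CH:5]=[CH:2]\C#N`. Its C5 and C2 are joined by a double bond, and each bears one hydrogen and one cyano group. As drawn, the two cyano groups stand on the same side of that double bond.

Where does each hydrogen go? H4 passes from C4 to C5, and H13 passes from C13 to C2. The two hydrogens leave neighbouring ring atoms and arrive at the two ends of one double bond.

What becomes of the remaining bonds? C5-C2 drops to a single bond. In the ring, C4-C13, C4-C10, C13-C6 and C9-C11 gain double-bond character, and C6-C9 and C11-C10 lose part of theirs.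

What is new in the products? The ring of `Cl[c:11]1[cH:10][cH:4][cH:13][cH:6][cH:9]1` is now a benzene ring, with one hydrogen each on C4 and C13. In `N#C[CH2:5][CH2:2]C#N`, C5 and C2 each bear two hydrogens and one cyano group.

Geometries from B3LYP-D3(BJ)/def2-SVP; on them electronic energies in the gas phase, barriers from the separated molecules. +10.8 kcal/mol: by so much this step's barrier moves from B3LYP-D3(BJ)/def2-SVP, 20.8 kcal/mol, to ωB97M-V/def2-TZVP, 31.6 kcal/mol. That move has a median of +11.4 kcal/mol in its class (33 steps computed alike) and runs from +10.8 kcal/mol to +11.9 kcal/mol in eight of ten: this step lies at the lower edge of that span. Add the class's median to a barrier at B3LYP-D3(BJ)/def2-SVP: in eight of ten or more of these steps the sum lay within 0.6 kcal/mol of the barrier at ωB97M-V/def2-TZVP; on a next step of the class allow for as much. On this step itself 20.8 kcal/mol with the median added gives 32.2 kcal/mol, 0.6 kcal/mol from the 31.6 kcal/mol at ωB97M-V/def2-TZVP: within that allowance; taken as it is, the barrier at B3LYP-D3(BJ)/def2-SVP misses that at ωB97M-V/def2-TZVP by 10.8 kcal/mol; this step is one of the 33 steps counted.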